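`C[C:6](=[O:8])[C@@H:2](c1ccncc1)[SiH:4](C)C>>C/[C:6]([O:8][SiH:4](C)C)=[CH:2]/c1ccncc1`

`CCC[C@H:2]([C:6](C)=[O:8])[SiH:4](C)C>>CCC/[CH:2]=[C:6](/C)[O:8][SiH:4](C)C`

One class holds both reactions shown: taken from left to right as drawn, either one is a 1,3-shift of a silyl group from carbon to oxygen.

Same in both: the acetyl unit with carbonyl carbon C6 and oxygen O8, the neighbouring carbon C2, and the silicon Si4, which carries two methyl groups and a hydrogen. The left-hand side of the 4-pyridyl member, like that of the propyl member, is a ketone with the silyl group on C2; C2 carries one hydrogen and is a stereocentre there. The right-hand side of each is a silyl enol ether. Bond by bond, for both reactions: Si4-O8 forms and Si4-C2 breaks. C2-C6 rises to a double bond, and C6-O8 drops to a single bond. The one group changed is the substituent on C2. In the 4-pyridyl member it is a pyridine ring, joined through the ring carbon opposite its nitrogen; in the propyl member it is an unbranched three-carbon chain, joined through its end carbon. On both sides of both reactions this group sits directly on C2, an atom whose bonds change, and C6 is its next neighbour along the reacting atoms. The ring nitrogen of the 4-pyridyl member stands four bonds from C2.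

The four numbers rest on the structures optimised at B3LYP-D3(BJ)/def2-SVP, on which the harmonic frequencies are computed at the same level; lower means further towards the negative; at 1.0 kcal/mol or less apart, two reaction energies are too close to call; one definition serves both members: right-hand side less left-hand side, taken between the reactant and the product, each at its lowest located minimum; the reaction energies compared come from the single level B3LYP-D3(BJ)/def2-SVP, for the gas phase; the conditions behind a free energy are an ideal gas at 1 atm for each molecule, and 298.15 K.

The reaction energies in electronic energy are -10.5 kcal/mol (the 4-pyridyl member) and -8.8 kcal/mol (the propyl member); the 4-pyridyl member's reaction energy is the lower of the two, by 1.7 kcal/mol.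

Taken in free energy, the reaction energy is -11.1 kcal/mol in the 4-pyridyl member's case and -8.9 kcal/mol in the propyl member's: the 4-pyridyl member is lower in reaction energy by 2.2 kcal/mol.

The difference, the propyl member's reaction energy less the 4-pyridyl member's, is itself a reaction energy: that of a formal exchange, the propyl member's reaction run forwards and the 4-pyridyl member's run backwards.

The shifts from electronic energy to free energy are -0.6 kcal/mol (the 4-pyridyl member) and -0.1 kcal/mol (the propyl member); the difference was +1.7 kcal/mol and becomes +2.2 kcal/mol: a change of 0.5 kcal/mol.

For this class the count runs over 196 pairs, which draw on 185 reactions: the median shift of a reaction energy is 0.5 kcal/mol in size, the median change of a difference 0.6 kcal/mol; eight in ten differences change by 1.2 kcal/mol or less; 145 pairs can be ranked in electronic energy, and in free energy the ranking is unchanged in 136, reversed in none and lost, as too close, in 9; that count includes this pair.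

For one more pair from the class, take the difference as it stands in electronic energy and use that value in free energy: eight pairs out of ten stay within 1.2 kcal/mol; the lower member stays the lower in 136 of 145 pairs that can be ranked; for a single reaction energy the median shift, 0.5 kcal/mol, is not above the 0.6 kcal/mol by which a difference changes; the counts compare one setting with the other and give no verdict on the harmonic treatment.

The rule, applied to this pair, misses by 0.5 kcal/mol, within the 1.2 kcal/mol allowed; the 4-pyridyl member stays the lower member, in electronic energy and in free energy.

How often such an estimate holds was counted on some computed cases of the class; for further cases it may hold less often.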